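`COc1ccc([C@H:4]2[CH:6]=[CH:5][CH2:8][CH:11]=[CH:1]2)cc1`

A para-methoxyphenyl group and one hydrogen sit on the reacting carbon C4, and two hydrogens sit on the reacting carbon C8, in the same six-membered ring: `COc1ccc([C@H:4]2[CH:6]=[CH:5][CH2:8][CH:11]=[CH:1]2)cc1>>COc1ccc(-[c:4]2[cH:6][cH:5][cH:8][cH:11][cH:1]2)cc1.[H][H]`. The step drawn here, read from left to right, is a loss of dihydrogen from a cyclohexa-1,4-diene to an arene. The reactant `COc1ccc([CH:4]2[CH:6]=[CH:5][CH2:8][CH:11]=[CH:1]2)cc1` has the ring sequence C4, C6, C5, C8, C11, C1, closed by a bond from C1 back to C4. C4 and C8 are the two saturated ring atoms, and they stand para to each other. C4 bears the aryl group and H4, and its ring neighbours are C6 and C1. C8 is a methylene carbon that bears H8 and a second hydrogen, and its ring neighbours are C5 and C11. The two double bonds of the ring are C6-C5 and C11-C1, and each joins a neighbour of C4 to a neighbour of C8. C6, C5, C11 and C1 each carry one hydrogen. The methoxy group stands on the aryl ring, para to the bond that links this ring to C4. Two bonds break, H4-C4 and C8-H8, and one bond forms, H4-H8, between the two departing hydrogens; this new bond makes the second product, `[H][H]`. Within the ring, C4-C6, C4-C1, C5-C8 and C8-C11 gain double-bond character. The product `COc1ccc(-[c:4]2[cH:6][cH:5][cH:8][cH:11][cH:1]2)cc1`, para-methoxybiphenyl, has a new benzene ring made of the six carbons of the diene ring: C4 now bears the aryl group and no hydrogen, and C8 bears a single hydrogen. Gas phase, electronic energies, barriers from the reactant at its lowest located minimum; the geometries come from B3LYP-D3(BJ)/def2-SVP. From B3LYP/def2-SVP to B3LYP-D3(BJ)/def2-SVP this step's barrier goes from 46.8 kcal/mol to 44.9 kcal/mol: by -1.9 kcal/mol. In its class, 73 steps computed alike, the same change comes to -2.3 kcal/mol in the median and to between -2.5 kcal/mol and -1.8 kcal/mol in eight of ten: this step lies inside that span. A next step of this class computed alike: its barrier at B3LYP/def2-SVP plus the class's median, give or take 0.5 kcal/mol, is what to expect at B3LYP-D3(BJ)/def2-SVP: it held in eight of ten or more of these steps. Held against this step: the sum, 44.5 kcal/mol, lies 0.4 kcal/mol from the barrier at B3LYP-D3(BJ)/def2-SVP, 44.9 kcal/mol: inside the allowance.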